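`C/C=[C:8](/N)[CH2:4][C:2](N)=[O:9]>>C/C=[C:8](/N)[O:9][C:2](N)=[CH2:4]` Among the atoms of the methylene group, the amide carbonyl group and the amino-bearing alkene carbon, whose charge changes most toward the negative on the way to the transition state?

As drawn, the reactant `C/C=[C:8](/N)[CH2:4][C:2](N)=[O:9]` joins an enamine to a primary amide through a methylene group, and the product `C/C=[C:8](/N)[O:9][C:2](N)=[CH2:4]` joins the same enamine carbon to the former carbonyl oxygen. C8-O9 forms and C8-C4 breaks, and the reacting atoms close a ring of four atoms at the transition state.

Reactant end of the path, transition state, product end: in that order, the labelled atoms' IAO charges, at B3LYP-D3(BJ)/def2-SVP, in e: C8 0.12, 0.26, 0.26; C4 -0.30, -0.53, -0.49; C2 0.44, 0.41, 0.32; O9 -0.50, -0.48, -0.35. C4 is the methylene carbon between the enamine and the amide carbonyl group, and in the calculation the largest shift toward negative charge among the labelled atoms on the way to the transition state is C4's: 0.23 e. C8 is the alkene carbon that bears the amino group and is bonded to the methylene group in the reactant; on the way to the transition state C8 has become more positive by 0.14 e: the largest such shift among the labelled atoms.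

Again reactant end, transition state, product end of the path: the Wiberg orders (IAO basis, at B3LYP-D3(BJ)/def2-SVP) of the bonds that change: C8-O9 0.01, 0.34, 0.93; C8-C4 0.99, 0.37, 0.00; C2-C4 0.95, 1.22, 1.72; C2-O9 1.69, 1.38, 1.02. C8-C4 is the single bond from the enamine carbon to the methylene group, C8-O9 the link from that carbon to the carbonyl oxygen, and of the bonds that form or break, C8-C4, which breaks, has come furthest at the transition state, 63% of its change in bond order, and C8-O9, which forms, least, 36%. The synchronicity at the transition state is 0.73: it is counted only over the bonds that form or break (C8-O9 and C8-C4), not over those that only change their order, and 1 would mean that all of them have gone through the same share of their change in bond order. Reactant end of the path, transition state, product end: in that order, the sum of the Wiberg orders of the changing bonds that end at one atom: C4 (C8-C4 and C2-C4): 1.94, 1.59, 1.72, the transition state's the lowest of the three; C8 (C8-O9 and C8-C4): 1.00, 0.71, 0.93, the transition state's the lowest of the three. For this migration of the enamine carbon from the methylene carbon to the amide oxygen, the computed path shows a barrier of 85.0 kcal/mol in electronic energy above the minimum at the reactant end of the path at ωB97M-V/def2-TZVP//B3LYP-D3(BJ)/def2-SVP in the gas phase.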